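Let's start with what the forecaster had on its desk: the structures, the bonds that change, the level, the medium and the question asked. What did it lack? Every number of the calculation. You are in the same seat now. Look at the drawing: `C=C[N:1]=[N+:5]=[N-:8].COC(OC)[C:9]#[C:6]C>>C=C[n:1]1[n:5][n:8][c:9](C(OC)OC)[c:6]1C`. The step drawn here, read from left to right, is a 1,3-dipolar cycloaddition of an azide to an alkyne. Partner A is `C=C[N:1]=[N+:5]=[N-:8]`, which bears N1, N5 and N8, and partner B is `C[C:6]#[C:9]C(OC)OC`, which bears C6 and C9.

Read the drawing with me. N1 carries the vinyl group, and N8 is the open end of the azide. C6 carries a methyl group, and C9 carries the acetal group. Two bonds form, N1-C6 and N8-C9, and a ring closes.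

What can you reason from that alone? The forecaster reasoned that neither partner was strongly activated, so it expected a barrier with no special help from either side. It guessed a single figure for the climb from the complex of the two partners. What about the two forming bonds? The forecaster judged N1 the more nucleophilic end of the azide and the acetal group the more withdrawing substituent on the alkyne. The forecaster argued that the acetal group near C9 and the vinyl group on N1 would lengthen N1-C6. It expected N8-C9 to be slightly further along and N1-C6 to stay the longer of the two. And the look of the saddle point? The forecaster pictured the azide already bent noticeably and the alkyne bent less, so it expected a transition state roughly midway along the path, a central one.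

Now open the calculation and take the saddle point one bond at a time. The optimised structure has N1-C6 at 2.26 Å at the transition state. The forecast of 2.28 Å for N1-C6 came out 0.02 Å too long, which counts as a hit. And the other forming bond? In the same structure you find N8-C9 at 2.11 Å. The forecast of 2.18 Å for N8-C9 came out 0.07 Å too long, which counts as a hit. Where do these two bonds end up? The optimised product has N1-C6 at 1.37 Å at the product end of the path and N8-C9 at 1.37 Å.

How far have the bonds come at the saddle point? For that question, charges are IAO charges and bond orders are Wiberg bond orders in the IAO basis, at B3LYP-D3(BJ)/def2-SVP. The two new links carry a bond order of 0.24 for N1-C6 at the transition state and a bond order of 0.31 for N8-C9. The bonds that the partners bring along stand at a bond order of 2.11 for N5-N8 and a bond order of 2.47 for C6-C9. N1-C6 has covered 19% of the way to its product bond order, and N8-C9 has covered 24% of the way to its product bond order. On average the two forming bonds stand at 22% of their change in bond order. The calculation assigns a synchronicity of 0.90 at the transition state. Along the path the bonds change in one stage. The blind forecast that the transition state would be central does not hold: the saddle point is early.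

Has charge moved between the partners by then? Partner A has taken up 0.06 e of charge at the transition state, and partner B has given up 0.06 e of charge at the transition state. Look next at the frontier orbitals, where the gap from the HOMO of partner A to the LUMO of partner B at B3LYP-D3(BJ)/def2-SVP, 7.6 eV, is larger than the gap from the HOMO of partner B to the LUMO of partner A at B3LYP-D3(BJ)/def2-SVP, 6.0 eV.

Now to the energies, and a word on how to read them: unless the sentence names something else, read every energy as electronic energy at ωB97M-V/def2-TZVP on geometries from B3LYP-D3(BJ)/def2-SVP in the gas phase and every barrier as measured from the complex of the two partners. Where does the path end? Between its two ends the calculation places a -67.0 kcal/mol reaction energy at ωB97M-V/def2-TZVP//B3LYP-D3(BJ)/def2-SVP in the gas phase, in electronic energy, between the minima at the two ends of the path. What does it cost to reach the saddle point? Partner A needs 19.3 kcal/mol of electronic energy to distort partner A into its transition-state shape at B3LYP-D3(BJ)/def2-SVP in the gas phase. Partner B needs 6.9 kcal/mol of electronic energy to distort partner B into its transition-state shape at B3LYP-D3(BJ)/def2-SVP in the gas phase. Against these stands an electronic interaction energy of -13.9 kcal/mol between the two distorted partners at the transition state at B3LYP-D3(BJ)/def2-SVP in the gas phase. Beside these terms stands a barrier of 12.3 kcal/mol at B3LYP-D3(BJ)/def2-SVP in the gas phase, in electronic energy, above the separated molecules. How high is the climb from the complex? The calculation gives a barrier of 24.7 kcal/mol at ωB97M-V/def2-TZVP//B3LYP-D3(BJ)/def2-SVP in the gas phase, in electronic energy, above the complex of the two partners. The blind forecast of 25.0 kcal/mol for the barrier in electronic energy above the complex of the two partners at ωB97M-V/def2-TZVP//B3LYP-D3(BJ)/def2-SVP in the gas phase came out 0.3 kcal/mol too high, which counts as a hit.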